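Notes for later on one saddle point and the many numbers called its barrier. The reaction as drawn: `C[CH2:1][OH:7].CC(C)(C)/[CH:3]=[N:6]/C>>C[CH:1]=[O:7].CC(C)(C)[CH2:3][NH:6]C`. On the alcohol side, C1 carries a methyl group, the hydrogen H1 and the oxygen O7, and O7 carries H7. On the imine side, C3 carries a tert-butyl group and N6 a methyl group.

As drawn, from left to right, this step is an uncatalysed transfer of two hydrogens from an alcohol to an imine.

Reading the labels across the arrow, H1 moves from C1 to C3 and H7 moves from O7 to N6. H1-C1 and O7-H7 break, H1-C3 and H7-N6 form. C1-O7 rises to a double bond and C3-N6 drops to a single bond.

How high is the saddle point that carries all this? Which kind of energy is that height quoted in, and what does each further kind do to it? From which zero is it counted, and how far does the answer move with the zero?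

For these notes, unless something else is named, barriers are counted from the separated molecules and given in electronic energy, in the gas phase, at ωB97M-V/def2-TZVP//B3LYP-D3(BJ)/def2-SVP. On that convention the step has a 28.8 kcal/mol barrier in electronic energy above the separated molecules at ωB97M-V/def2-TZVP//B3LYP-D3(BJ)/def2-SVP in the gas phase. Zero-point energy is the next layer, and the step then has a 27.0 kcal/mol barrier in electronic energy with zero-point energy above the separated molecules at ωB97M-V/def2-TZVP//B3LYP-D3(BJ)/def2-SVP in the gas phase. Enthalpy is the layer after that, with a 26.2 kcal/mol barrier in enthalpy above the separated molecules at ωB97M-V/def2-TZVP//B3LYP-D3(BJ)/def2-SVP in the gas phase. Free energy comes next, and in its harmonic form the step carries a 39.6 kcal/mol barrier in free energy (harmonic, 1 atm) above the separated molecules at ωB97M-V/def2-TZVP//B3LYP-D3(BJ)/def2-SVP in the gas phase.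

The treatment of low modes after Grimme gives each vibration an entropy between that of a harmonic oscillator and that of a free rotor, closer to the rotor the softer the vibration, while zero-point energy and enthalpy stay harmonic. Treated that way, the low modes leave the step with a 39.8 kcal/mol barrier in free energy (low modes after Grimme, 1 atm) above the separated molecules at ωB97M-V/def2-TZVP//B3LYP-D3(BJ)/def2-SVP in the gas phase.

The standard state is the remaining switch. With harmonic modes the step carries a 37.7 kcal/mol barrier in free energy (harmonic, 1 M) above the separated molecules at ωB97M-V/def2-TZVP//B3LYP-D3(BJ)/def2-SVP in the gas phase. With the Grimme treatment it carries a 37.9 kcal/mol barrier in free energy (low modes after Grimme, 1 M) above the separated molecules at ωB97M-V/def2-TZVP//B3LYP-D3(BJ)/def2-SVP in the gas phase. And how large is the shift from electronic energy to this last kind at the other level? At B3LYP-D3(BJ)/def2-SVP in the gas phase, free energy (low modes after Grimme, 1 M) in place of electronic energy raises the barrier, counted from the separated molecules, by 9.1 kcal/mol.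

Every number so far counts from the separated molecules. The two partners can also meet in a complex, and that minimum is a zero of its own. From the complex the step has a 36.9 kcal/mol barrier in electronic energy above the complex of the two partners at ωB97M-V/def2-TZVP//B3LYP-D3(BJ)/def2-SVP in the gas phase. In free energy with the Grimme treatment, the same zero gives a 34.5 kcal/mol barrier in free energy (low modes after Grimme, 1 M) above the complex of the two partners at ωB97M-V/def2-TZVP//B3LYP-D3(BJ)/def2-SVP in the gas phase.

How far apart do the two zeros lie? Counted from the complex of the two partners the barrier in electronic energy at B3LYP-D3(BJ)/def2-SVP in the gas phase is 12.9 kcal/mol higher than counted from the separated molecules. One caution: in a basis of this size each partner borrows the other's basis functions once the two are close, which lowers the complex and the transition state by a few kcal/mol against the separated molecules (basis-set superposition).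

Now for where the step leads. The step has a reaction energy that comes to 0.9 kcal/mol in electronic energy between the minima at the two ends of the path at B3LYP-D3(BJ)/def2-SVP in the gas phase. It also has a reaction energy that comes to -0.3 kcal/mol in electronic energy between the minima at the two ends of the path at ωB97M-V/def2-TZVP//B3LYP-D3(BJ)/def2-SVP in the gas phase.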